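Three methyl groups sit on the silicon of this molecule, and a cyclopropyl ring sits on the carbonyl carbon next to that silicon: `C[Si:6](C)(C)[C:3](C1CC1)=[O:1]>>C[Si:6](C)(C)[O:1][C:3]C1CC1`. The step drawn here, read from left to right, is a 1,2-shift of silicon from carbon to oxygen in an acylsilane.

In the reactant, Si6 has four single bonds, three to the methyl carbons and one to C3. C3 is the carbonyl carbon: it carries Si6, the cyclopropyl ring and a double bond to O1, and it has no hydrogen. O1 is bonded to C3 alone and carries no other group. The cyclopropyl ring has three carbons. One of them is attached to C3 and carries one hydrogen; the other two are methylene groups. Neither side of the drawing has a formal charge. Both sides contain the same atoms, so the two structures are isomers.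

The bonds that change all lie among Si6, C3 and O1. Si6-O1 forms. Si6-C3 breaks. C3-O1 drops to a single bond. The three methyl groups stay on silicon, and the cyclopropyl ring stays on C3 with every ring bond as drawn in the reactant. What is new in the product is the silicon-oxygen bond: O1 now bridges Si6 and C3, Si6 has O1 as its fourth neighbour in place of C3, and C3 bears two bonds, one to O1 and one to the ring, which is a carbene carbon as drawn.

Gas phase, electronic energies, barriers from the reactant at its lowest located minimum; the geometries come from B3LYP-D3(BJ)/def2-SVP. 35.2 kcal/mol at B3LYP-D3(BJ)/def2-SVP, 31.5 kcal/mol at B3LYP-D3(BJ)/def2-TZVP: this step's barrier moves by -3.7 kcal/mol between the two. Among the 41 steps of its class computed alike the median move is -3.6 kcal/mol; between -3.9 kcal/mol and -3.2 kcal/mol lie eight of ten: this step lies inside that span. The barrier at B3LYP-D3(BJ)/def2-SVP with the class's median added came within 0.4 kcal/mol of the barrier at B3LYP-D3(BJ)/def2-TZVP in eight of ten or more of these steps: allow for as much on a next step of the class. This step's own sum, 31.6 kcal/mol, misses its barrier at B3LYP-D3(BJ)/def2-TZVP by 0.1 kcal/mol: within the allowance; without the median added the miss is 3.7 kcal/mol; this step is itself among the 41 steps counted.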